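`COC[C@@H:9]([C:3](C)=[O:7])[Si:6](C)(C)C`

Four different groups sit on C9 of the reactant in `COC[C@@H:9]([C:3](C)=[O:7])[Si:6](C)(C)C>>COC/[CH:9]=[C:3](/C)[O:7][Si:6](C)(C)C`: a hydrogen, a methoxymethyl group, a trimethylsilyl group attached through Si6, and an acetyl group attached through its carbonyl carbon C3. C9 is therefore a stereocentre. Next to it, C3 carries a methyl group and a double bond to O7, while Si6 carries three methyl groups besides C9. Along the chain of Si6, C9, C3 and O7, the silicon and the carbonyl oxygen are separated by two carbons. On the product side the same atoms stand in a different arrangement: Si6 is bonded to O7, and C9 and C3 are joined by a double bond. The product is a silyl enol ether and an isomer of the reactant.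

Comparing the two structures bond by bond gives the whole change. Si6-C9 breaks and Si6-O7 forms, which carries the trimethylsilyl group from carbon to oxygen. C9-C3 rises to a double bond, and C3-O7 drops to a single bond. Every other bond is unchanged: the methoxymethyl group and the hydrogen remain on C9, the methyl group remains on C3, and the three methyl groups remain on Si6. Si6 has four neighbours on both sides, with O7 in place of C9. O7 goes from one neighbour to two, C3 has three throughout, and C9 goes from four to three, which removes the stereocentre. The product's double bond is drawn with the methoxymethyl group and O7 on the same side. A single saddle point links the two structures in this step. How high does it lie?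

Each number in a solvent rests on single points at the gas-phase geometries, in electronic energy at B3LYP-D3(BJ)/def2-SVP, and is set against the gas phase; the barrier is counted from the minimum at the reactant end of the path; up to 0.5 kcal/mol counts as about the same. The calculation gives the step a barrier of 35.3 kcal/mol in the gas phase. With the conductor-like model, acetonitrile raises the barrier by 1.5 kcal/mol; toluene raises it by 0.8 kcal/mol. With SMD, acetonitrile raises the barrier by 0.9 kcal/mol; toluene raises it by 0.3 kcal/mol: the second counts as about the same as in the gas phase. Between the conductor-like model and SMD the barrier differs most for acetonitrile: by 0.6 kcal/mol, SMD's being the lower. Charges are IAO charges. The labelled atoms are the silicon Si6, the carbon C9 that bears it in the reactant, the carbonyl carbon C3 and the carbonyl oxygen O7; Si6-C9 breaks, Si6-O7 forms, C9-C3 rises to a double bond and C3-O7 drops to a single bond. At the transition state the labelled atoms bear about as much charge, signs aside, as at the reactant end of the path. In every 100 steps computed alike whose labelled atoms bear about as much charge, signs aside, at the transition state, acetonitrile in the conductor-like model lowers the barrier in 51, raises it in 16 and leaves it about the same in 33: this step belongs to the 16 with the higher barrier; in SMD acetonitrile raises this step's barrier.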